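Both chains carry a ketene at one end and a methylene end at the other: `[CH2:3]=[CH:2]/[CH:10]=[CH:4]\[CH:1]=[C:8]=O` is the hydrogen member and `[CH2:3]=[CH:2]/[CH:10]=[CH:4]\[C:1](=[C:8]=[O:6])[N+](=O)[O-]` the nitro member. C8 is the central ketene carbon, bonded to the oxygen and to C1. C3 is the methylene end. Closure joins these two atoms: C8-C3 forms, giving `O=[C:8]1[CH:1]=[CH:4][CH:10]=[CH:2][CH2:3]1` and `[O:6]=[C:8]1[CH2:3][CH:2]=[CH:10][CH:4]=[C:1]1[N+](=O)[O-]`. Along the chain, C1-C4 and C10-C2 rise to double bonds, while C8-C1, C4-C10 and C2-C3 drop to single bonds. The two members differ at C1 alone, which bears a hydrogen in one and a nitro group in the other. That group therefore stands next to C8, the atom that gains the new bond.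

What should a nitro group do in that position? The forecaster pictured the closure as the diene end C3 attacking the empty orbital on C8. It reasoned that the barrier would depend mostly on how electron-poor C8 is. The forecaster expected the nitro group to drain density from the ketene and make C8 a better target. It thought the group would also stabilise the open reactant. The forecaster judged that activation at the transition state would outweigh this. The forecaster expected the nitro member to have the lower barrier, and it guessed the size of the gap as well.

Unless something else is named, an energy here is an electronic energy at ωB97M-V/def2-TZVP on geometries from B3LYP-D3(BJ)/def2-SVP in the gas phase, and a barrier is counted from the reactant at its lowest located minimum. On the direction of the effect: the blind forecast that the nitro member would have the lower barrier holds: the barrier in electronic energy above the reactant at its lowest located minimum at ωB97M-V/def2-TZVP//B3LYP-D3(BJ)/def2-SVP in the gas phase for the nitro member, 10.9 kcal/mol, is lower than that for the hydrogen member, 13.8 kcal/mol. The blind forecast of 3.0 kcal/mol for the gap by which the nitro member would lie below the other, both barriers taken in electronic energy above the reactant at its lowest located minimum at ωB97M-V/def2-TZVP//B3LYP-D3(BJ)/def2-SVP in the gas phase, came out 0.1 kcal/mol too large, which counts as a hit.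

Read from one member to the other, the barrier in electronic energy above the reactant at its lowest located minimum at ωB97M-V/def2-TZVP//B3LYP-D3(BJ)/def2-SVP in the gas phase of the nitro member lies 2.9 kcal/mol below that of the hydrogen member.

What do the two transition states look like? The bond to ask about is the new one, at the atom next to C1. In the calculation, C8-C3 at the transition state of the hydrogen member, 2.23 Å, and that bond at the transition state of the nitro member, 2.22 Å, are about the same.

How far have the bonds come at that point? One convention belongs here: by bond order is meant the Wiberg bond order in the IAO basis, at B3LYP-D3(BJ)/def2-SVP. The transition state is early in both members.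

Where does each closure end? For the finished rings the calculation finds that the reaction energy in electronic energy between the separate, relaxed molecules of the two sides at ωB97M-V/def2-TZVP//B3LYP-D3(BJ)/def2-SVP in the gas phase for the hydrogen member, -26.1 kcal/mol, and that for the nitro member, -25.1 kcal/mol, are about the same.

How far does the effect on the barrier hang on the method? The barrier in electronic energy above the reactant at its lowest located minimum at B3LYP-D3(BJ)/def2-SVP in the gas phase for the hydrogen member, 11.3 kcal/mol, is higher than that for the nitro member, 8.9 kcal/mol.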